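`Fc1ccccc1[C:8]#[N+:9][O-:3].C[C:7](F)=[CH2:4]`

Look at the ring of atoms in which the bonds change: O3, N9, C8, C4 and C7. At the saddle point these five reacting atoms form one ring, and you can trace it on the labelled reaction, `Fc1ccccc1[C:8]#[N+:9][O-:3].C[C:7](F)=[CH2:4]>>C[C@@:7]1(F)[O:3][N:9]=[C:8](c2ccccc2F)[CH2:4]1`.

What does each molecule bring? The first, `Fc1ccccc1[C:8]#[N+:9][O-:3]`, carries the chain C8, N9, O3, drawn with a positive formal charge on N9 and a negative one on O3; C8 bears the fluorophenyl group. The second, `C[C:7](F)=[CH2:4]`, brings the alkene carbons: C4 is the methylene end, and C7 holds a methyl group and a fluorine.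

Which bonds must be made? Two: C8-C4 forms and O3-C7 forms. In the drawn structures C8-N9 drops to a double bond, and C4-C7 drops to a single bond. The product, `C[C@]1(F)CC(c2ccccc2F)=NO1`, has a five-membered ring as drawn, with methyl and fluorine on the carbon next to oxygen.

Now you need energies, and a convention for them: barriers are counted from the separated molecules; unless something else is named they are given in electronic energy, in the gas phase, at B3LYP-D3(BJ)/def2-SVP. The saddle point and the minima on both sides were optimised at that level, and every other level you will hear is a single point on those structures.

How high is the climb at the geometry's own level? For this step the calculation finds a 10.2 kcal/mol barrier in electronic energy above the separated molecules at B3LYP-D3(BJ)/def2-SVP in the gas phase. And what lies on the product side? There you get a reaction energy in electronic energy between the separate, relaxed molecules of the two sides at B3LYP-D3(BJ)/def2-SVP in the gas phase that comes to -51.3 kcal/mol.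

What does the next basis set do with the same name in front? Here in electronic energy in the gas phase, the change from B3LYP-D3(BJ)/def2-SVP to B3LYP-D3(BJ)/def2-TZVP//B3LYP-D3(BJ)/def2-SVP raises the barrier, counted from the separated molecules, by 2.8 kcal/mol. The result is a 13.1 kcal/mol barrier in electronic energy above the separated molecules at B3LYP-D3(BJ)/def2-TZVP//B3LYP-D3(BJ)/def2-SVP in the gas phase.

Turn next to the neighbour with the same basis set. Its single points yield a 12.8 kcal/mol barrier in electronic energy above the separated molecules at PBE0-D3(BJ)/def2-TZVP//B3LYP-D3(BJ)/def2-SVP in the gas phase. Against the starting level, in electronic energy in the gas phase, the change from B3LYP-D3(BJ)/def2-SVP to PBE0-D3(BJ)/def2-TZVP//B3LYP-D3(BJ)/def2-SVP raises the barrier, counted from the separated molecules, by 2.6 kcal/mol.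

Third with that basis set comes a level computed to have a 17.6 kcal/mol barrier in electronic energy above the separated molecules at M06-2X/def2-TZVP//B3LYP-D3(BJ)/def2-SVP in the gas phase. How does that stand against the geometry's own level? You read it directly: in electronic energy in the gas phase, the change from B3LYP-D3(BJ)/def2-SVP to M06-2X/def2-TZVP//B3LYP-D3(BJ)/def2-SVP raises the barrier, counted from the separated molecules, by 7.4 kcal/mol.

Two levels remain, sharing a name and differing in basis set. For one of them, in electronic energy in the gas phase, the change from B3LYP-D3(BJ)/def2-SVP to ωB97X-D/def2-SVP//B3LYP-D3(BJ)/def2-SVP raises the barrier, counted from the separated molecules, by 3.8 kcal/mol. For the other, in electronic energy in the gas phase, the change from B3LYP-D3(BJ)/def2-SVP to ωB97X-D/6-311+G(d,p)//B3LYP-D3(BJ)/def2-SVP raises the barrier, counted from the separated molecules, by 5.3 kcal/mol. Outside that comparison, ωB97M-V/def2-TZVP, which benchmarks usually find more accurate, gives this step a barrier of 15.0 kcal/mol and a reaction energy of -58.3 kcal/mol on the same geometries.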